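The question is which bonds change in the step `C[C:5]1=[CH:4][C:2](=O)[C@@:7]1(C)Cc1ccccc1>>C/[C:5]([CH:4]=[C:2]=O)=[C:7](\C)Cc1ccccc1`, and how high its barrier is.

C2-C7 has to break, and no bond forms between atoms that were apart. C2-C4 rises to a double bond, C5-C7 rises to a double bond, and C4-C5 drops to a single bond. The reactant is a cyclobutenone, a four-membered ring made of C2, C4, C5 and C7. C2 is the carbonyl carbon, joined to the oxygen by a double bond and to C4 and C7 by single bonds. C4 carries the one hydrogen on the ring. C5 carries a methyl group and is joined to C4 by the ring's carbon-carbon double bond. C7 carries a methyl group and a benzyl group, and with C2 and C5 as its other neighbours it is a stereocentre.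

Curved arrows write the step in one line: the electron pair of C2-C7 moves into the link C5-C7, and the second pair of C4-C5 moves into the link C2-C4. Cutting C2-C7 opens the ring. Nothing enters or leaves, so the product is an isomer of the reactant, and both structures are neutral. C2 ends with two neighbours, C4 and the oxygen, each joined to it by a double bond: this end of the product is a ketene. The carbon-oxygen double bond stands on both sides of the arrow. C7 ends as a doubly bonded carbon with three neighbours, and its stereocentre is gone. As drawn, the two methyl groups stand on the same side of C5-C7. The phenyl ring of the benzyl group is drawn alike on both sides, and none of its bonds changes.

Each number in a solvent rests on single points at the gas-phase geometries, in electronic energy at B3LYP-D3(BJ)/def2-SVP, and is set against the gas phase; the barrier is counted from the minimum at the reactant end of the path; up to 0.5 kcal/mol counts as about the same. The calculation gives the ring opening a barrier of 28.6 kcal/mol in the gas phase. In acetonitrile the conductor-like model raises the barrier by 1.5 kcal/mol and SMD raises it by 1.6 kcal/mol. In toluene the conductor-like model raises the barrier by 0.8 kcal/mol and SMD raises it by 1.0 kcal/mol. Of the two solvents in the conductor-like model, acetonitrile gives the higher barrier, by 0.7 kcal/mol. The charges are IAO charges. The labelled atoms are C2, C4, C5 and C7, the ring carbons of the reactant as drawn, and the bonds that change at them are C2-C7, C2-C4, C4-C5 and C5-C7. At the transition state the labelled atoms bear 0.13 e more charge, signs aside, than at the reactant end of the path. Of every 100 steps computed alike whose labelled atoms bear over 0.10 e more charge, signs aside, at the transition state, acetonitrile in the conductor-like model lowers the barrier in 62, leaves it about the same in 21 and raises it in 17: this step is one of the 17 with the higher barrier; in SMD acetonitrile raises this step's barrier.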